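Look at what sits on the reacting atoms in `COC(=O)[c:6]1c(=O)o[cH:1][cH:2][cH:7]1.CO[CH:5]=[CH2:3]>>COC(=O)[C@@:6]12C(=O)O[C@@H:1]([CH:2]=[CH:7]1)[CH2:3][C@H:5]2OC`. In the ring, C6 carries the ester group and stands next to the lactone carbonyl, while C1 carries a hydrogen and is bonded to the ring oxygen. Between C1 and C6 the ring runs through C2 and C7. In the vinyl ether, C5 carries the methoxy group and C3 is a methylene end. Two bonds form, C6-C5 and C1-C3. C5-C3, C1-C2 and C6-C7 drop to single bonds, and C7-C2 rises to a double bond. The step drawn here, read from left to right, is a Diels-Alder reaction of a 2-pyrone with an alkene.

What would you make of this from the structures alone? The forecaster reasoned that the ring oxygen, the lactone carbonyl and the ester group would drain electron density from the ring. It reasoned that the methoxy group would push density onto C3. The forecaster concluded that C1-C3 would join the most nucleophilic and the most electrophilic centres. It expected C6-C5 to lag behind, because that bond would join two substituted carbons. The forecaster reasoned that the bicyclic geometry would keep both ends engaged, so it expected one concerted stage with no intermediate. The forecaster expected a central transition state, since one bond would be far along while the other would have barely begun. The forecaster reasoned that such partners should react relatively readily, but it thought that loss of stabilization in the ring and twisting of the ester group should cost something.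

Now for the calculation: barriers are counted from the complex of the two partners; unless something else is named they are given in electronic energy, in the gas phase, at B3LYP-D3(BJ)/def2-SVP. The charges are IAO charges and the bond orders are of Wiberg's kind, in the IAO basis.

Where does the transition state lie? The transition state comes at 35% of the stretch of the path in which the bonds change. Look at C6-C5 and C1-C3 there: at 35% of the stretch of the path in which the bonds change the electronic energy at B3LYP-D3(BJ)/def2-SVP in the gas phase is 17.0 kcal/mol above the complex of the two partners, with C6-C5 at 2.68 Å (bond order 0.17), C1-C3 at 1.96 Å (0.52). The blind forecast that the transition state would be central does not hold: the two forming bonds have made 35% of their change in bond order at the transition state, on average: by that measure (under 40% early, over 60% late) it is early; where it lies on the way, in per cent of the stretch, is another measure.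

How high is the climb to that point? The calculation gives a 19.9 kcal/mol barrier in electronic energy above the complex of the two partners at ωB97M-V/def2-TZVP//B3LYP-D3(BJ)/def2-SVP in the gas phase. Beside it stands a 17.0 kcal/mol barrier in electronic energy above the complex of the two partners at B3LYP-D3(BJ)/def2-SVP in the gas phase. The blind forecast of 19.0 kcal/mol for the barrier in electronic energy above the complex of the two partners at B3LYP-D3(BJ)/def2-SVP in the gas phase lies 2.0 kcal/mol over the calculated value and counts as a hit.

Do the two forming bonds change together or one after the other? C1-C3 is half changed at 34% of the stretch of the path in which the bonds change, and C6-C5 is half changed at 65% of that stretch. As to the sequence, the blind forecast that C1-C3 would change before C6-C5 along the path holds: along the path C1-C3 changes before C6-C5. For the path as a whole, the forecast that the path would run in one stage holds: the path has a single stage.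

Now return to C6-C5 and C1-C3: at 99% of the stretch of the path in which the bonds change the electronic energy at B3LYP-D3(BJ)/def2-SVP in the gas phase is 8.3 kcal/mol below the complex of the two partners, with C6-C5 at 1.76 Å (bond order 0.81), C1-C3 at 1.54 Å (0.98). The point at 99% of that stretch is not the path's end: its energy stands 8.0 kcal/mol above the minimum at the product end of the path. The calculation finds a reaction energy in electronic energy between the minima at the two ends of the path at B3LYP-D3(BJ)/def2-SVP in the gas phase that comes to -16.3 kcal/mol. This step's reaction energy is better taken from ωB97M-V/def2-TZVP, which on the same geometries gives -23.8 kcal/mol.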